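A: In `O=C1C[C@H:5]2[O:1][C@@H:9]12>>[O-]C1=[C:9]=[O+:1][CH2:5]C1`, O1 bridges C5 and C9 in a three-membered ring. C9 carries H9 and is bonded to the carbonyl carbon of the ketone. C5 carries one hydrogen of its own and is bonded to the methylene carbon.

B: And the second ring?

A: It has four members: the carbonyl carbon, the methylene carbon, C5 and C9. The two rings share the C5-C9 bond.

B: What has to change to reach the right-hand side?

A: C9-H9 breaks and C5-H9 forms, so C5 ends up with two hydrogens. C5-C9 breaks as well, which leaves one five-membered ring holding O1, C9, the carbonyl carbon, the methylene carbon and C5. O1-C9 rises to a double bond, as does the bond from C9 to the carbonyl carbon, and the ketone C=O drops to a single bond. As drawn, O1 now has a formal positive charge and the exocyclic oxygen a formal negative charge.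

B: Where was the geometry found?

A: The saddle point and the minima on both sides were optimised at B3LYP-D3(BJ)/def2-SVP, and every other level here is a single point on those geometries. At the saddle point, three of the four named atoms form a ring, and a bond that changes lies outside it.

B: Then the open questions are these. How high is this barrier, how far does the number differ from level to level, and what reaction energy goes with each level?

A: Let me fix the terms first: what follows is electronic energy at B3LYP-D3(BJ)/def2-SVP in the gas phase wherever nothing else is named, with each barrier counted from the minimum at the reactant end of the path.

B: What does B3LYP/def2-SVP do to the barrier?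

A: As computed, in electronic energy in the gas phase, the change from B3LYP-D3(BJ)/def2-SVP to B3LYP/def2-SVP//B3LYP-D3(BJ)/def2-SVP moves the barrier, counted from the minimum at the reactant end of the path, by 0.5 kcal/mol, which counts as about the same.

B: And M06-2X/def2-TZVP?

A: Here, in electronic energy in the gas phase, the change from B3LYP-D3(BJ)/def2-SVP to M06-2X/def2-TZVP//B3LYP-D3(BJ)/def2-SVP moves the barrier, counted from the minimum at the reactant end of the path, by 0.8 kcal/mol, which counts as about the same.

B: And ωB97M-V/def2-TZVP?

A: In the calculation, in electronic energy in the gas phase, the change from B3LYP-D3(BJ)/def2-SVP to ωB97M-V/def2-TZVP//B3LYP-D3(BJ)/def2-SVP lowers the barrier, counted from the minimum at the reactant end of the path, by 2.6 kcal/mol.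

B: Those are shifts. What are the barriers themselves, taken in that order?

A: For this saddle point, with the saddle point and the minima on both sides kept as optimised at B3LYP-D3(BJ)/def2-SVP, the barrier in electronic energy above the minimum at the reactant end of the path in the gas phase comes to 67.5 kcal/mol at B3LYP-D3(BJ)/def2-SVP, 68.0 kcal/mol at B3LYP/def2-SVP, 66.8 kcal/mol at M06-2X/def2-TZVP and 64.9 kcal/mol at ωB97M-V/def2-TZVP.

B: Now the two ends of the path. What reaction energy goes with each level?

A: For the step as drawn, the calculation has a 15.0 kcal/mol reaction energy in electronic energy between the minima at the two ends of the path at B3LYP-D3(BJ)/def2-SVP in the gas phase. Next comes a 15.4 kcal/mol reaction energy in electronic energy between the minima at the two ends of the path at B3LYP/def2-SVP//B3LYP-D3(BJ)/def2-SVP in the gas phase. Then stands a 19.2 kcal/mol reaction energy in electronic energy between the minima at the two ends of the path at M06-2X/def2-TZVP//B3LYP-D3(BJ)/def2-SVP in the gas phase. The last of the four is a 16.5 kcal/mol reaction energy in electronic energy between the minima at the two ends of the path at ωB97M-V/def2-TZVP//B3LYP-D3(BJ)/def2-SVP in the gas phase.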